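`FC(F)(F)[C:2]#[N+:4][O-:1].CC/[CH:3]=[CH:7]/[N+](=O)[O-]`

A trifluoromethyl group sits on C2, the carbon end of the three-atom chain C2, N4, O1 in the nitrile oxide `FC(F)(F)[C:2]#[N+:4][O-:1]`. C2 carries no hydrogen and no other substituent. It is joined to N4 by a triple bond, N4 bears a formal positive charge, and O1, the terminal atom of the chain, bears a formal negative charge. The partner, `CC/[CH:3]=[CH:7]/[N+](=O)[O-]`, is a nitroalkene with an unbranched chain of four carbons. Its double bond joins C3 and C7. C7 carries the nitro group and one hydrogen, while C3 carries an ethyl group and one hydrogen, and the nitro and ethyl groups are drawn trans across the double bond. The two molecules join at both ends of the chain of the nitrile oxide. C2-C7 forms between the carbon bearing the trifluoromethyl group and the carbon bearing the nitro group, and O1-C3 forms between the terminal oxygen and the carbon bearing the ethyl group. In the same step, C2-N4 drops to a double bond and C7-C3 drops to a single bond. The product, `CC[C@H:3]1[O:1][N:4]=[C:2](C(F)(F)F)[C@@H:7]1[N+](=O)[O-]`, contains a five-membered ring that runs C3, O1, N4, C2, C7 and back to C3. The formal charges on N4 and O1 are gone from the drawn product, and the ring holds one carbon-nitrogen double bond, C2 to N4. The trifluoromethyl group stays on C2, now a ring carbon. The nitro group stays on the neighbouring ring carbon C7, and the ethyl group stays on C3, the ring carbon bonded to O1. C3 and C7 are the two stereocentres of the product, and each keeps one hydrogen.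

A card of this reaction's class is counted over 37 reactions that we have computed ourselves, each with a path that joins its two ends; each is, as drawn, a 1,3-dipolar cycloaddition of a nitrile oxide to an alkene; all of them pair a nitrile oxide with an (E)-1,2-disubstituted alkene, come from parent structures in which the group on the nitrile oxide's carbon and the (E) group on the beta carbon of the nitroalkene are varied, and have 13 to 16 non-hydrogen atoms in all. A barrier counts from the separated molecules; all energies are electronic, at ωB97M-V/def2-TZVP//B3LYP-D3(BJ)/def2-SVP in the gas phase. On the card the middle eight tenths of the barriers run from 8.7 kcal/mol to 14.1 kcal/mol, around a median of 11.5 kcal/mol. How far such an estimate carries, the members show: left out in turn and given the median of the others, they are missed by 1.8 kcal/mol on the mean; for 65% of them the estimate lies within two kcal/mol. Made without this reaction, the estimate is 11.5 kcal/mol. Calculated, the barrier is 12.3 kcal/mol. That lies inside the span of the card's middle eight tenths. The estimate missed by 0.8 kcal/mol, too low; that is smaller than the card's mean error of 1.8 kcal/mol. At the saddle point, C2-C7 measures 2.10 Å to 2.23 Å in eight of ten of the card's reactions, 2.18 Å by the card's estimate and 2.20 Å in the calculation; O1-C3 measures 2.22 Å to 2.42 Å in eight of ten of the card's reactions, 2.31 Å by the card's estimate and 2.36 Å in the calculation. The saddle point is early, judged by how far the bond changes have come.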